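In `c1ccc([C:4]#[N+:8][N-:1][CH:7]=[O:6])cc1>>c1ccc(-[c:4]2[o:6][cH:7][n:1][n:8]2)cc1`, which bonds have to be made, which have to change, and how far does the barrier of this step depend on the kind of calculation?

As drawn, from left to right, this step is a ring closure of an N-acyl nitrile imine to a 1,3,4-oxadiazole.

C4-O6 is the one bond that has to be made, and the drawn structures show no bond that has to be broken outright. Three bonds keep their two atoms and change in order: C4-N8, C7-O6 and N1-C7.

Let us walk along the reactant to see where these bonds lie. C4 carries the phenyl ring and is joined to N8 by a triple bond. N8 bears the formal positive charge, and its neighbour N1 bears the formal negative charge. N1 is joined by a single bond to C7. C7 carries one hydrogen and a double bond to O6, and this end of the molecule is a formyl group on N1. The five atoms C4, N8, N1, C7 and O6 therefore form an open chain, with C4 at one end and O6 at the other.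

C4-O6 forms between these two ends. C7-O6 drops to a single bond, N1-C7 rises to a double bond, and C4-N8 drops from a triple to a double bond. The bond between the two nitrogens stays a single bond as drawn.

The product has a new five-membered ring holding one oxygen, two nitrogens and two carbons, and it carries no formal charges. C4 now bears the phenyl ring, with O6 and N8 as its ring neighbours, and C7 bears its hydrogen between O6 and N1.

Both barriers are electronic energies in the gas phase, counted from the reactant at its lowest located minimum, on geometries from B3LYP-D3(BJ)/def2-SVP.

7.7 kcal/mol at B3LYP/def2-SVP, 6.6 kcal/mol at B3LYP-D3(BJ)/def2-SVP: this step's barrier moves by -1.1 kcal/mol between the two.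

Its class, 97 steps computed alike, has a median of -1.1 kcal/mol for that change, with eight of ten from -1.2 kcal/mol to -0.8 kcal/mol: this step lies inside that span.

The barrier at B3LYP/def2-SVP with the class's median added came within 0.3 kcal/mol of the barrier at B3LYP-D3(BJ)/def2-SVP in eight of ten or more of these steps: allow for as much on a next step of the class.

For this step the sum is 6.6 kcal/mol and the barrier at B3LYP-D3(BJ)/def2-SVP 6.6 kcal/mol: 0.0 kcal/mol apart, within the allowance; without the median added the miss is 1.1 kcal/mol; this step is itself among the 97 steps counted.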